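`COC(=O)[C:4](/[CH:9]=[N:3]/c1ccccc1Cl)=[N+:6]=[N-:8]`

A methyl ester group sits on C4, next to the diazo unit of N6 and N8, and an ortho-chlorophenyl group sits on the imine nitrogen N3. C9, between C4 and N3, carries one hydrogen. As drawn, the reaction is `COC(=O)[C:4](/[CH:9]=[N:3]/c1ccccc1Cl)=[N+:6]=[N-:8]>>COC(=O)[c:4]1[cH:9][n:3](-c2ccccc2Cl)[n:8][n:6]1`. As drawn, from left to right, this step is a ring closure of an alpha-diazoimine to a 1,2,3-triazole.

What is the molecule on the left? It is an open chain of five atoms, running from N8 through N6, C4 and C9 to N3. C4 is the diazo carbon, with a formal plus charge on N6 and a formal minus charge on the terminal N8. C9 is the imine carbon, singly bonded to C4 and doubly bonded to N3.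

What is the molecule on the right? It is a neutral triazole, a five-membered ring with three nitrogens, N3, N8 and N6, and two carbons, C4 and C9. Going round the ring, the atoms stand in the order C4, C9, N3, N8, N6.

Which bonds are new, and which are gone? N3-N8 is the new bond: it closes the ring between the imine nitrogen and the terminal nitrogen of the diazo unit. The step breaks no bond. N3-C9 drops to a single bond in the ring as drawn. C9-C4 rises to a double bond there, and C4-N6 drops to a single bond. N3 has two neighbours on the left and three on the right.

A reaction energy is the difference between the reactant and the product, each at its lowest located minimum; only the level of the energy changes: the geometries are those of B3LYP-D3(BJ)/def2-SVP; all energies are electronic energies in the gas phase. From B3LYP-D3(BJ)/def2-SVP to ωB97M-V/def2-TZVP this step's reaction energy goes from -12.5 kcal/mol to -16.7 kcal/mol: a shift of -4.2 kcal/mol. Within the class, over 92 counted steps, the same change of level shifts the reaction energy by -4.5 kcal/mol in the median, by -5.7 kcal/mol to -3.9 kcal/mol in eight of ten; this step, one of those counted, lies inside that span. With a further step of this class in hand, take 4.5 kcal/mol off the value at B3LYP-D3(BJ)/def2-SVP, and the result estimates its reaction energy at ωB97M-V/def2-TZVP, usually to within 1.2 kcal/mol (how far the span above reaches from its median); that margin is on the change of level alone. Worked on this step, -12.5 kcal/mol less 4.5 kcal/mol makes -17.0 kcal/mol; the value computed at ωB97M-V/def2-TZVP is -16.7 kcal/mol; the difference, 0.3 kcal/mol, is inside the margin.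

How often such an estimate holds was counted on some computed cases of the class; for further cases it may hold less often.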